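In the reaction `CN1[CH2:3][C:8](Br)=[C:4](C)[CH2:5]1>>Cn1[cH:3][c:8](Br)[c:4](C)[cH:5]1.[H][H]`, the reacting carbons C3 and C5 are the two methylene groups of the ring, with C3 next to the bromine-bearing C8 and C5 next to the methyl-bearing C4. As drawn, from left to right, this step is a loss of dihydrogen from a five-membered ring (a 1,4-elimination across the ring). The reactant `C[C:4]1=[C:8](Br)[CH2:3]N(C)[CH2:5]1` is a dihydropyrrole: a five-membered ring of four carbons and one nitrogen, with a methyl group on that nitrogen and one ring double bond, C8-C4. The nitrogen stands between C3 and C5. The product side holds two molecules: the pyrrole `C[c:4]1[cH:5]n(C)[cH:3][c:8]1Br` and dihydrogen `[H][H]`. The one new bond is H3-H5, which joins a hydrogen taken from C3 to a hydrogen taken from C5. The two bonds that are gone are C3-H3 and C5-H5. In the ring, C8-C4 drops to a single bond, and C3-C8 and C4-C5 each rise to a double bond. Everything here is at B3LYP-D3(BJ)/def2-SVP in the gas phase, the geometries and harmonic frequencies too; the class is one in which one molecule becomes two; the two reaction energies told here are taken between the separate, relaxed molecules of the two sides, as the product side's energy less the reactant side's; each species counts as an ideal gas at 1 atm, 298.15 K. This step has an electronic reaction energy of 7.7 kcal/mol; in free energy it stands at -7.3 kcal/mol: a correction of -15.0 kcal/mol. One molecule ends as two, so vibration has turned into free motion: the entropy term alone comes to -9.2 kcal/mol; the rest of the correction, -5.8 kcal/mol, is zero-point energy and thermal enthalpy. Over all 8,144 computed steps in which one molecule becomes two, whatever their class, none larger than 24 non-hydrogen atoms, the median of the corrections is -15.1 kcal/mol and four in five fall between -17.1 kcal/mol and -13.3 kcal/mol; where no class is known, take 15.1 kcal/mol off the electronic reaction energy and keep a margin of 2.0 kcal/mol. That margin comes from the steps counted, most of which lose a small molecule, and does not hold for every class: many steps that split a molecule take off about 18 kcal/mol. Narrowed to this class (210 counted steps) the median correction is -14.7 kcal/mol and four in five fall between -15.8 kcal/mol and -14.0 kcal/mol; this step lies inside that range. The class's rule gives a further step's reaction energy in free energy as its electronic reaction energy less 14.7 kcal/mol, give or take 1.1 kcal/mol (how far that range reaches from its median); it is the correction's spread that the margin measures: how accurate the reaction energy is at this level is another matter. The coarser rule, worked on this step, gives -7.4 kcal/mol where the calculation has -7.3 kcal/mol: 0.1 kcal/mol apart, inside the coarser rule's margin of 2.0 kcal/mol. By the class's rule the estimate is 7.7 kcal/mol less 14.7 kcal/mol, or -7.0 kcal/mol: a gap of 0.3 kcal/mol to the computed -7.3 kcal/mol, inside that rule's margin of 1.1 kcal/mol; the nearer estimate is the coarser one.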